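`CC(C)(C)[S@@:4](=O)[O:9][CH2:7][C:6](Br)=[CH2:8]`

Five atoms make up the ring in which the bonds change: S4, O9, C7, C6 and C8. The step as drawn is `CC(C)(C)[S@@:4](=O)[O:9][CH2:7][C:6](Br)=[CH2:8]>>CC(C)(C)[S:4](=O)([CH2:8][C:6](Br)=[CH2:7])=[O:9]`. The step drawn here, read from left to right, is a [2,3] rearrangement of an allyl sulfinate to an allyl sulfone. On the left, S4 carries a tert-butyl group and a doubly bound oxygen, and its link to the carbon chain runs through O9 to C7. C7 is joined to C6, which bears the bromine and a double bond to C8. C7 and C8 are both methylene carbons, the two ends of that three-carbon chain. On the right, S4 is bound directly to C8. So C8-S4 forms and C7-O9 breaks, while C8-C6 drops to a single bond, C6-C7 rises to a double bond and O9-S4 rises to a double bond.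

A chemist looking at this drawing has one question straight away: does the carbon-oxygen bond go before sulfur reaches C8, or do the two changes run in step? Charges are IAO charges and bond orders are Wiberg bond orders in the IAO basis, at B3LYP-D3(BJ)/def2-SVP.

How stretched is each of the two bonds at the top of the path? The optimised saddle point shows lengths of 2.51 Å for C8-S4 and 2.02 Å for C7-O9 at the transition state. The two ends of the path supply the scale: C7-O9 measuring 1.42 Å at the reactant end of the path and C8-S4 measuring 1.84 Å at the product end of the path. The bond orders at the saddle point are C8-S4 with a bond order of 0.24 at the transition state and C7-O9 with a bond order of 0.38. How far has each bond travelled? C8-S4 has covered 33% of the way to its product bond order, and C7-O9 has covered 60% of the way to its product bond order. Along the path C7-O9 changes before C8-S4. Along the path the bonds change in one stage, with a synchronicity of 0.70 at the transition state. Where does the top of the path lie between the two ends? The two forming and breaking bonds have made 47% of their change in bond order on average at the transition state, and the saddle point is central.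

Which atoms take part in the shift of electrons as the carbon-oxygen bond stretches? In the calculation O9 has -0.56 e on O9 at the reactant end of the path and -0.74 e on O9 at the transition state. S4 has 1.18 e on S4 at the reactant end of the path and 1.39 e on S4 at the transition state.

That leaves two practical questions: how high is the climb, and where does the step end? Unless something else is named, an energy here is a free energy (harmonic, 1 M) at ωB97M-V/def2-TZVP on geometries from B3LYP-D3(BJ)/def2-SVP in the gas phase and a barrier is counted from the reactant at its lowest located minimum. The calculation puts the step at a barrier of 36.2 kcal/mol at ωB97M-V/def2-TZVP//B3LYP-D3(BJ)/def2-SVP in the gas phase, in free energy (harmonic, 1 M), above the reactant at its lowest located minimum. For the whole step there is a reaction energy of -6.9 kcal/mol at ωB97M-V/def2-TZVP//B3LYP-D3(BJ)/def2-SVP in the gas phase, in free energy (harmonic, 1 M), between the reactant and the product, each at its lowest located minimum.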